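I look at what sits on the reacting atoms, and the drawing is `C[Si](C)(C)O[C:9]([CH:3]=[CH2:6])=[CH2:8].FC[CH:5]=[O:4]>>C[Si](C)(C)O[C:9]1=[CH:3][CH2:6][C@@H:5](CF)[O:4][CH2:8]1`. One partner has a trimethylsilyloxy group on C9. C9 also carries the methylene end C8 and the vinyl arm C3-C6. The other partner is an aldehyde, with a fluoromethyl group on C5, the carbon bonded to O4. The step drawn here, read from left to right, is a hetero-Diels-Alder reaction of a diene with a heterodienophile. Two bonds must form: C6-C5 and C8-O4. C3-C9 rises to a double bond. C6-C3, C9-C8 and C5-O4 each drop to a single bond. The product ring has six atoms: C9, C3, C6, C5, O4 and C8. The transition state is endo.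

What would one expect from these structures? The forecaster mistakenly reasoned that the silyloxy oxygen would raise electron density at C6, though a donor on C9 enriches C8 instead. It reasoned that the fluoromethyl group would make C5 strongly electrophilic. The forecaster judged the carbonyl a poor partner beside an alkene. It expected the silyloxy group to compensate only in part. It expected the barrier to rest on that balance. For the overall energy, the forecaster reasoned that two pi bonds would be traded for two sigma bonds. It expected a clear release of electronic energy. It thought the strong carbon-oxygen pi bond would limit that release.

I need a number now. The setting, unless another is named: electronic energy, ωB97M-V/def2-TZVP//B3LYP-D3(BJ)/def2-SVP, the gas phase, with a barrier measured from the separated molecules. The calculation finds a 25.4 kcal/mol barrier in electronic energy above the separated molecules at ωB97M-V/def2-TZVP//B3LYP-D3(BJ)/def2-SVP in the gas phase. The blind forecast of 16.0 kcal/mol for the barrier in electronic energy above the separated molecules at ωB97M-V/def2-TZVP//B3LYP-D3(BJ)/def2-SVP in the gas phase proved 9.4 kcal/mol too low.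

Where else can I start the count? The complex of the two partners is a second zero. That start gives a 27.3 kcal/mol barrier in electronic energy above the complex of the two partners at ωB97M-V/def2-TZVP//B3LYP-D3(BJ)/def2-SVP in the gas phase. Counted from the complex of the two partners the barrier in electronic energy at B3LYP-D3(BJ)/def2-SVP in the gas phase is 4.5 kcal/mol higher than counted from the separated molecules. One caution: in a basis of this size each partner borrows the other's basis functions once the two are close, which lowers the complex and the transition state by a few kcal/mol against the separated molecules (basis-set superposition).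

Now I keep the geometries and change the method. On the geometries optimised at B3LYP-D3(BJ)/def2-SVP, the saddle point's and those of the minima on both sides, the barrier in electronic energy above the separated molecules in the gas phase comes to 17.7 kcal/mol at B3LYP-D3(BJ)/def2-SVP, 24.2 kcal/mol at M06-2X/6-311+G(d,p), 16.1 kcal/mol at PBE0-D3(BJ)/def2-SVP, 26.1 kcal/mol at ωB97X-D/def2-TZVP and 25.4 kcal/mol at ωB97M-V/def2-TZVP. I take the shifts one at a time. With B3LYP-D3(BJ)/def2-SVP as the reference, M06-2X/6-311+G(d,p)//B3LYP-D3(BJ)/def2-SVP gives a barrier, counted from the separated molecules, that is 6.5 kcal/mol higher, in electronic energy in the gas phase. Next, with B3LYP-D3(BJ)/def2-SVP as the reference, PBE0-D3(BJ)/def2-SVP//B3LYP-D3(BJ)/def2-SVP gives a barrier, counted from the separated molecules, that is 1.6 kcal/mol lower, in electronic energy in the gas phase. Last, with B3LYP-D3(BJ)/def2-SVP as the reference, ωB97X-D/def2-TZVP//B3LYP-D3(BJ)/def2-SVP gives a barrier, counted from the separated molecules, that is 8.4 kcal/mol higher, in electronic energy in the gas phase.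

That leaves where the step leads. The step has a -29.2 kcal/mol reaction energy in electronic energy between the separate, relaxed molecules of the two sides at ωB97M-V/def2-TZVP//B3LYP-D3(BJ)/def2-SVP in the gas phase. The blind forecast of -21.0 kcal/mol for the reaction energy in electronic energy between the separate, relaxed molecules of the two sides at ωB97M-V/def2-TZVP//B3LYP-D3(BJ)/def2-SVP in the gas phase proved 8.2 kcal/mol too high. The path has a -22.4 kcal/mol reaction energy in electronic energy between the minima at the two ends of the path at ωB97M-V/def2-TZVP//B3LYP-D3(BJ)/def2-SVP in the gas phase. The same path has a -20.6 kcal/mol reaction energy in electronic energy between the minima at the two ends of the path at B3LYP-D3(BJ)/def2-SVP in the gas phase.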